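`C[c:6]1[n:9][n:1](C2OCCO2)[c:4](=O)[o:7]1`

A methyl group sits on C6 of the reactant `C[c:6]1[n:9][n:1](C2OCCO2)[c:4](=O)[o:7]1`, and a dioxolane ring sits on N1, attached through the ring carbon that lies between its two oxygens. The step as drawn is `C[c:6]1[n:9][n:1](C2OCCO2)[c:4](=O)[o:7]1>>C[C:6]#[N+:9][N-:1]C1OCCO1.O=[C:4]=[O:7]`. The step drawn here, read from left to right, is a loss of carbon dioxide from a 1,3,4-oxadiazol-2(3H)-one to a nitrile imine.

The reactant holds a five-membered ring, which runs C6, N9, N1, C4, O7 and back to C6. C6 stands between N9 and O7 and carries the methyl group, so it has no hydrogen. N9 has its two ring neighbours and no substituent. N1 is bonded to three atoms: N9, C4 and the dioxolane carbon. C4 stands between N1 and O7 and bears a carbonyl oxygen outside the ring, which gives it three bonded neighbours, all of them heteroatoms. The dioxolane ring has five members: two oxygens, the carbon between them, and two methylene groups.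

Two bonds of the five-membered ring break, C6-O7 and N1-C4, and no new bond between separate atoms forms. The breaks divide the ring into two fragments: one holds C4 and O7, the other holds C6, N9 and N1. In the fragment of C4 and O7, C4-O7 rises to a double bond, and C4 now bears two doubly bonded oxygens as carbon dioxide. The fragment of C6, N9 and N1 is an open chain with a triple bond C6-N9, a formal positive charge on N9 and a formal negative charge on N1, which still carries the dioxolane ring.

Geometries from B3LYP-D3(BJ)/def2-SVP; on them electronic energies in the gas phase, barriers from the reactant at its lowest located minimum. This step's barrier reads 53.8 kcal/mol at B3LYP/def2-SVP and 53.9 kcal/mol at B3LYP-D3(BJ)/def2-SVP, a move by +0.1 kcal/mol. For that change the class's median is +0.1 kcal/mol over 83 steps computed alike; eight of ten lie between -0.2 kcal/mol and +0.2 kcal/mol; this step lies inside that span. Between B3LYP/def2-SVP and B3LYP-D3(BJ)/def2-SVP the class's median move is small, +0.1 kcal/mol: on a next step of this class computed alike it is the allowance that counts: 0.3 kcal/mol around the barrier at B3LYP/def2-SVP with the median added, as in eight of ten or more of these steps. For this step the sum is 53.9 kcal/mol and the barrier at B3LYP-D3(BJ)/def2-SVP 53.9 kcal/mol: 0.0 kcal/mol apart, within the allowance; without the median added the miss is 0.1 kcal/mol; this step is one of the 83 steps counted.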